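`c12[nH]nnc2cc(cc1)[NH:7]c1nc(NC(C)C)cc[c:6]1[NH:2][C:4](=[O:5])[c:1]1[cH:8]cccc1`

Beside the moving part I find a phenyl group on C4 and a pyridine ring on N2. C6 of that ring holds N2. The next ring carbon carries an amino group with H7, and that amino nitrogen also holds a benzotriazole. Here is the drawing: `c12[nH]nnc2cc(cc1)[NH:7]c1nc(NC(C)C)cc[c:6]1[NH:2][C:4](=[O:5])[c:1]1[cH:8]cccc1`. The moving part is C4-N2, with the phenyl ring and O5 on C4. The step is a rotation about the carbon-nitrogen bond in an N-aryl amide. Before the turn H2 stands on the side of O5, and after the turn C6 does. A neural network potential named OrbMol v2 supplied both energies and geometries.

The forecaster read the start as the less favoured amide geometry, with the aryl carbon C6 opposite O5 and the pyridine ring pushed against the benzoyl ring near C8, and judged that a ring had to twist and give up conjugation. The end looked like the usual arrangement, and the forecaster saw that it let H7 reach O5 and close a hydrogen-bonded ring. With nothing to screen that contact in the gas phase, the forecaster counted it as a real gain on top of the plain amide preference and placed the end well below the start. The forecaster then reasoned that rotation broke the donation of the nitrogen lone pair into the carbonyl, a donation already weakened by the aryl ring on nitrogen and the phenyl ring on the carbonyl. That argued for a barrier below those of simple alkyl amides, and the forecaster took a good part of it away again for the raised start, with early relief of the ring crowding perhaps trimming it further. At the saddle the forecaster pictured the nitrogen going pyramidal and the axis stretching as it lost double-bond character.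

The potential imitates ωB97M-V/def2-TZVPD. Now I read the energies. Barriers start from the first minimum, as gas-phase electronic energy, if nothing else is said. The calculation gives a 12.5 kcal/mol barrier in electronic energy. The barrier comes from one starting conformer. For the barrier in electronic energy the guess stood at 11.0 kcal/mol, 1.5 kcal/mol too low. I also find a barrier of 12.3 kcal/mol in free energy at 298 K, low modes treated after Grimme. Then I note a return barrier of 13.6 kcal/mol in electronic energy. Counted from the start, the final form is 1.1 kcal/mol lower in electronic energy. In free energy at 298 K, end minus start is -1.4 kcal/mol. The guess for the end minus the start in electronic energy, -7.0 kcal/mol, ended up 5.9 kcal/mol too low.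

Now I follow the atoms. C4-N2 goes from 1.37 Å before the turn to 1.44 Å at the saddle point and to 1.36 Å after the turn. The guess of 1.44 Å for the axis at the saddle point met the computed value. C4-O5 moves from 1.22 Å before the turn to 1.21 Å at the transition state and to 1.22 Å after the turn. Next I go to the atoms on N2. At the saddle point the total of the bond angles around N2 comes to about 335°; it is 360° before the turn and 359° after the turn. At the saddle point H2 and C6 straddle the carbonyl plane and lean toward O5. At the saddle point the torsion angle O5-C4-N2-H2 comes to 66°; it is about 0° before the turn and about -170° after the turn. The torsion angle O5-C4-N2-C6 runs from about 180° through -58° at the transition state to about -5°. Only one of the two ways over the top was computed. I finish with the neighbouring groups. Before the turn the contact H7···O5 is 3.4 Å, at the saddle point 2.0 Å, after the turn 1.9 Å. The departure from flat about C4-C1 runs from about 35° before the turn to about 0° at the transition state and to about 30° after the turn.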